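Let us put one position on the board: the methylene carbon of a terminal alkyne, and the group that it bears. We try five groups there: ethoxycarbonyl, 2-pyridyl, methoxycarbonyloxy, 3-furyl and 3-pyridyl. Every member has one partner in common, the azide `[N-]=[N+]=Nc1ccc(F)cc1`, whose benzene ring carries fluorine opposite the azide group. We write out the ethoxycarbonyl case in full, with labels on the reacting atoms: `Fc1ccc([N:5]=[N+:3]=[N-:6])cc1.CCOC(=O)C[C:4]#[CH:9]>>CCOC(=O)C[c:4]1[n:5](-c2ccc(F)cc2)[n:3][n:6][cH:9]1`.

Now we read the labels across the arrow. The azide brings N5, the nitrogen on the aryl ring, then the central N3, then the terminal N6. As drawn, N3 carries the positive formal charge and N6 the negative one, and the product drawing has neither. The alkyne brings two carbons with different substituents: C4 carries the methylene and C9 carries a hydrogen. Two bonds form, N5-C4 and N6-C9, and no atom leaves. The product, `CCOC(=O)C[c:4]1[cH:9][n:6][n:3][n:5]1-c1ccc(F)cc1`, carries a five-membered ring of three nitrogens and two carbons. In that ring the fluorophenyl group stands on N5, and the methylene with its varied group stands on the neighbouring C4. All five members are drawn with this one arrangement.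

What differs, then, sits one carbon away from C4. The varied group is bonded to the methylene and to none of the reacting atoms. We sort the five into two groups. Ethoxycarbonyl, in `C#CCC(=O)OCC`, and methoxycarbonyloxy, in `C#CCOC(=O)OC`, both hold a carbonyl: the first joins its carbonyl carbon straight to the methylene, and the second joins the methylene through an oxygen. The other three join the methylene to a ring carbon. In 2-pyridyl, `C#CCc1ccccn1`, the ring nitrogen is next to that carbon. In 3-pyridyl, `C#CCc1cccnc1`, one carbon stands between them. In 3-furyl, `C#CCc1ccoc1`, the ring is five-membered and its oxygen also stands one carbon from that point.

Three questions go on the board. How high is the climb for each member? Does moving a heteroatom around the ring, or putting an oxygen between methylene and carbonyl, change it? And which other quantity moves from member to member along with it?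

Unless the sentence names something else, read every energy as electronic energy at ωB97M-V/def2-TZVP on geometries from B3LYP-D3(BJ)/def2-SVP in the gas phase and every barrier as measured from the separated molecules.

We take a pair, one from each group: the barrier in electronic energy above the separated molecules at ωB97M-V/def2-TZVP//B3LYP-D3(BJ)/def2-SVP in the gas phase for the ethoxycarbonyl member, 16.9 kcal/mol, and that for the 2-pyridyl member, 16.9 kcal/mol, are about the same. A second pair stands beside it: the barrier in electronic energy above the separated molecules at ωB97M-V/def2-TZVP//B3LYP-D3(BJ)/def2-SVP in the gas phase for the 3-furyl member, 18.2 kcal/mol, is higher than that for the methoxycarbonyloxy member, 16.5 kcal/mol. The remaining member comes in with a barrier of 17.5 kcal/mol in electronic energy above the separated molecules at ωB97M-V/def2-TZVP//B3LYP-D3(BJ)/def2-SVP in the gas phase for the 3-pyridyl member. Across the board stands a range of 1.7 kcal/mol between the lowest and the highest value of the barrier in electronic energy above the separated molecules at ωB97M-V/def2-TZVP//B3LYP-D3(BJ)/def2-SVP in the gas phase in the series.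

Next we look to the far side of the arrow. How much energy does the whole reaction give, member by member? The written-out case comes with a reaction energy of -74.0 kcal/mol in electronic energy between the separate, relaxed molecules of the two sides at ωB97M-V/def2-TZVP//B3LYP-D3(BJ)/def2-SVP in the gas phase for the ethoxycarbonyl member. Its partner in the carbonyl group has a reaction energy of -75.0 kcal/mol in electronic energy between the separate, relaxed molecules of the two sides at ωB97M-V/def2-TZVP//B3LYP-D3(BJ)/def2-SVP in the gas phase for the methoxycarbonyloxy member. Among the ring members we find a reaction energy of -72.9 kcal/mol in electronic energy between the separate, relaxed molecules of the two sides at ωB97M-V/def2-TZVP//B3LYP-D3(BJ)/def2-SVP in the gas phase for the 2-pyridyl member. Beside it we write a reaction energy of -72.9 kcal/mol in electronic energy between the separate, relaxed molecules of the two sides at ωB97M-V/def2-TZVP//B3LYP-D3(BJ)/def2-SVP in the gas phase for the 3-furyl member. The fifth stands at a reaction energy of -73.4 kcal/mol in electronic energy between the separate, relaxed molecules of the two sides at ωB97M-V/def2-TZVP//B3LYP-D3(BJ)/def2-SVP in the gas phase for the 3-pyridyl member.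

Now we leave the ends of the path and turn to the saddle point itself. Bond orders are Wiberg bond orders in the IAO basis and charges are IAO charges, at B3LYP-D3(BJ)/def2-SVP. Where on the path does that point stand? In the optimised structures, the transition state is early in all five members.

How far has each new bond come there? In the written-out case, N5-C4 has covered 20% of the way to its product bond order at the transition state of the ethoxycarbonyl member, and N6-C9 has covered 25% of the way to its product bond order. In the member with its ring nitrogen next to the attachment carbon, N5-C4 has covered 20% of the way to its product bond order at the transition state of the 2-pyridyl member, and N6-C9 has covered 27% of the way to its product bond order. For the carbonyl member with the extra oxygen, N6-C9 and N5-C4 are about equally far along at the transition state of the methoxycarbonyloxy member. The two remaining rings go on the board in one line: N6-C9 and N5-C4 are about equally far along at the transition state of the 3-furyl member, and N6-C9 and N5-C4 are about equally far along at the transition state of the 3-pyridyl member.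

What about a plain distance, the gap between the terminal atoms N6 and C9? The carbonyl pair shows N6-C9 at 2.09 Å at the transition state of the ethoxycarbonyl member and N6-C9 at 2.11 Å at the transition state of the methoxycarbonyloxy member. The three rings show N6-C9 at 2.06 Å at the transition state of the 2-pyridyl member, N6-C9 at 2.11 Å at the transition state of the 3-furyl member and N6-C9 at 2.11 Å at the transition state of the 3-pyridyl member.

One quantity remains for this afternoon, the charge at the terminal carbon of the alkyne. For the carbonyl pair we write down C9 with a charge of -0.21 e at the transition state of the ethoxycarbonyl member and C9 with a charge of -0.20 e at the transition state of the methoxycarbonyloxy member. For the three rings we write down C9 with a charge of -0.22 e at the transition state of the 2-pyridyl member, C9 with a charge of -0.23 e at the transition state of the 3-furyl member and C9 with a charge of -0.23 e at the transition state of the 3-pyridyl member.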